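`COC(=O)C[N+:7](=[CH2:4])[O-:6].COCC[C:8]#[CH:3]`

Two bonds have to be made on this board, C4-C8 and O6-C3, and we write them into the step as drawn: `COC(=O)C[N+:7](=[CH2:4])[O-:6].COCC[C:8]#[CH:3]>>COCC[C:8]1=[CH:3][O:6][N:7](CC(=O)OC)[CH2:4]1`. No atom leaves either molecule, so everything on the left reappears on the right.

Let us read the left side slowly. N7 carries a positive formal charge and O6 a negative one. C4 is the methylene end joined to N7 by a double bond, and N7 also bears the methylene that leads to the ester group. In the other molecule the triple bond runs between C3 and C8. C3 carries a hydrogen, and C8 carries the chain that ends in a methoxy group.

On the right, C4-N7 drops to a single bond and C8-C3 drops to a double bond, and the formal charges are gone from the drawing. We can walk round the new ring in the product: C8, C3, O6, N7, C4 and back to C8, five atoms in all.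

As drawn, from left to right, this step is a 1,3-dipolar cycloaddition of a nitrone to an alkyne.

At the saddle point the reacting atoms form a ring of five atoms. We optimise that saddle point and the minima on both sides at B3LYP-D3(BJ)/def2-SVP, and every other level we bring in is a single point on those geometries. What barrier does each level give for this step? How far apart do those numbers lie? And what reaction energy stands beside each barrier?

For the whole board, energies are given in electronic energy at B3LYP-D3(BJ)/def2-SVP in the gas phase and a barrier is counted from the separated molecules, unless something else is named. Our starting figure for reaching the saddle point is a barrier that comes to 6.8 kcal/mol in electronic energy above the separated molecules at B3LYP-D3(BJ)/def2-SVP in the gas phase. We write beneath it a barrier that comes to 15.2 kcal/mol in electronic energy above the separated molecules at B3LYP/6-31G(d)//B3LYP-D3(BJ)/def2-SVP in the gas phase. The next line carries a barrier that comes to 11.9 kcal/mol in electronic energy above the separated molecules at M06-2X/6-311+G(d,p)//B3LYP-D3(BJ)/def2-SVP in the gas phase. The last line holds a barrier that comes to 5.9 kcal/mol in electronic energy above the separated molecules at PBE0-D3(BJ)/def2-SVP//B3LYP-D3(BJ)/def2-SVP in the gas phase.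

Now the product side of the step, with the ring set against the two reactants. We begin again from the optimising level, with a reaction energy that comes to -56.5 kcal/mol in electronic energy between the separate, relaxed molecules of the two sides at B3LYP-D3(BJ)/def2-SVP in the gas phase. Beneath it goes a reaction energy that comes to -48.0 kcal/mol in electronic energy between the separate, relaxed molecules of the two sides at B3LYP/6-31G(d)//B3LYP-D3(BJ)/def2-SVP in the gas phase. The next line carries a reaction energy that comes to -54.1 kcal/mol in electronic energy between the separate, relaxed molecules of the two sides at M06-2X/6-311+G(d,p)//B3LYP-D3(BJ)/def2-SVP in the gas phase. The last line holds a reaction energy that comes to -63.3 kcal/mol in electronic energy between the separate, relaxed molecules of the two sides at PBE0-D3(BJ)/def2-SVP//B3LYP-D3(BJ)/def2-SVP in the gas phase.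

Back to the barriers, then, and we take the single points in the order we wrote them, each beside our starting figure. With B3LYP-D3(BJ)/def2-SVP as the reference, B3LYP/6-31G(d)//B3LYP-D3(BJ)/def2-SVP gives a barrier, counted from the separated molecules, that is 8.4 kcal/mol higher, in electronic energy in the gas phase. On the next line, with B3LYP-D3(BJ)/def2-SVP as the reference, M06-2X/6-311+G(d,p)//B3LYP-D3(BJ)/def2-SVP gives a barrier, counted from the separated molecules, that is 5.1 kcal/mol higher, in electronic energy in the gas phase. And on the last line, with B3LYP-D3(BJ)/def2-SVP as the reference, PBE0-D3(BJ)/def2-SVP//B3LYP-D3(BJ)/def2-SVP moves the barrier, counted from the separated molecules, by no more than 0.9 kcal/mol, in electronic energy in the gas phase: the two values count as about the same.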